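Bonds to make, read off `N#CC[C:7](CC#N)=[C:8]=O.C[C:4]#[CH:1]>>C[C:4]1=[CH:1][C:7](CC#N)(CC#N)[C:8]1=O`: C7-C1 forms and C8-C4 forms. Among the labelled atoms no bond is lost: C7-C8 drops to a single bond, and C4-C1 drops from triple to double. As drawn, from left to right, this step is a [2+2] cycloaddition of a ketene with an alkyne to a cyclobutenone.

One molecule is the ketene `N#CC[C:7](=[C:8]=O)CC#N`. Its C7 carries two identical cyanomethyl groups, each a methylene with a cyano group on it, and the cyano carbon stands two bonds away from C7. Neither cyano group appears among the bonds that change. C8 stands between C7 and the oxygen, doubly bonded to each, and carries nothing else.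

The other molecule is propyne, `[CH:1]#[C:4]C`. C4 is the inner alkyne carbon and carries the methyl group, while C1 is the terminal carbon and carries one hydrogen. The two alkyne ends differ, so the labels matter here: the drawn pairing puts the hydrogen-bearing end C1 on C7 and the methyl-bearing end C4 on C8.

The product `C[C:4]1=[CH:1][C:7](CC#N)(CC#N)[C:8]1=O` holds one new ring, made of four carbons, with a ketone group and a carbon-carbon double bond inside it. In that ring, C7 bears both cyanomethyl groups and has no multiple bond left. C8 is the ketone carbon, with the oxygen still on it. C4 and C1 share the ring's double bond, with the methyl group on C4 and the hydrogen on C1.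

The geometries come from B3LYP-D3(BJ)/def2-SVP; the barriers, electronic energies in the gas phase, count from the separated molecules. This step's barrier reads 25.4 kcal/mol at B3LYP/def2-SVP and 18.7 kcal/mol at B3LYP-D3(BJ)/def2-SVP, a move by -6.7 kcal/mol. Its class, 51 steps computed alike, has a median of -6.5 kcal/mol for that change, with eight of ten from -8.1 kcal/mol to -4.7 kcal/mol: this step lies inside that span. What to allow for on a next step of this class computed alike: 1.8 kcal/mol around the barrier at B3LYP/def2-SVP with the class's median added, as in eight of ten or more of these steps. For this step too the sum came within the allowance: 18.9 kcal/mol, 0.2 kcal/mol from its barrier at B3LYP-D3(BJ)/def2-SVP; without the median added the miss is 6.7 kcal/mol; this step is one of the 51 steps counted.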